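Note for later, groups before anything else. The step as drawn: `O=[C:1]=[CH:2]F.CCOC[CH:4]=[O:7]>>CCOC[C@H:4]1[C@H:2](F)[C:1](=O)[O:7]1`. C2 carries one fluorine and one hydrogen and is double-bonded to C1, the central carbon of the ketene `O=[C:1]=[CH:2]F`. C1 has nothing else on it but the terminal oxygen, itself double-bonded, so the two double bonds of the ketene meet at C1. In the other molecule, the aldehyde `CCOC[CH:4]=[O:7]`, C4 carries one hydrogen and a methylene group, and that methylene holds the ethoxy group through its oxygen. O7 is the aldehyde oxygen, bonded to C4 and to nothing else. Fluorine stands directly on a reacting carbon, and the ethoxy oxygen stands one carbon away from C4.

Now the other side, `CCOC[C@@H:4]1[O:7][C:1](=O)[C@H:2]1F`. Going round its ring atom by atom gives C4, C2, C1, O7 and back to C4. That product is a four-membered lactone. Reading the two sides against each other, C2-C4 forms and C1-O7 forms: two new bonds between the molecules, and nothing drawn breaks outright. The terminal oxygen stays on C1 as a double-bonded oxygen, and C1 is the carbonyl carbon of the lactone. The fluorine stays on C2 and the ethoxymethyl chain stays on C4. Both of these carbons are stereocentres in the product as drawn, each with one configuration given. The ketene contributes the ring atoms C1 and C2, the aldehyde contributes C4 and O7.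

The question for this step: how high is its saddle point?

No structure was relaxed in a solvent: each number there rests on single points at the gas-phase geometries and is set against the gas phase; energies are electronic, at B3LYP-D3(BJ)/def2-SVP, the barrier counted from the complex of the two partners; 0.5 kcal/mol or less counts as about the same. The calculation gives this step a barrier of 15.9 kcal/mol in the gas phase. Acetonitrile lowers the barrier by 2.7 kcal/mol in the conductor-like model and lowers it by 3.4 kcal/mol in SMD. The ethoxy group keeps all its bonds through the step, as drawn on both sides. Toluene lowers the barrier by 1.4 kcal/mol in the conductor-like model and lowers it by 1.7 kcal/mol in SMD. In the conductor-like model the barrier comes out 1.3 kcal/mol lower in acetonitrile than in toluene. Charges are IAO charges. The labelled atoms are C1, the central carbon of the ketene, C2, its fluorine-bearing carbon, C4, the aldehyde carbon, and O7, the aldehyde oxygen; C2-C4 forms, C1-O7 forms, C2-C1 drops to a single bond and C4-O7 drops to a single bond. At the transition state the labelled atoms bear about as much charge, signs aside, as at the reactant end of the path. In every 100 steps computed alike whose labelled atoms bear about as much charge, signs aside, at the transition state, acetonitrile in the conductor-like model lowers the barrier in 51, raises it in 16 and leaves it about the same in 33: this step belongs to the 51 with the lower barrier; in SMD acetonitrile lowers this step's barrier.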